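Take the drawing first, and look at which groups sit around the reacting atoms: `COC(=O)[C:9]1=[C:6](Cl)[CH2:2][C:4](=[O:7])[CH2:1]1>>COC(=O)[C:9]([C:6](Cl)=[CH2:2])=[CH2:1].[C-:4]#[O+:7]`. The step drawn here, read from left to right, is a cheletropic loss of carbon monoxide from a cyclic ketone to a diene. What do you see in the reactant, `COC(=O)[C:9]1=[C:6](Cl)[CH2:2][C:4](=[O:7])[CH2:1]1`? It is a five-membered ring ketone, and its carbonyl carbon C4, double-bonded to O7, has a methylene group on each side, C1 and C2. The ring also holds a carbon-carbon double bond, C6-C9. What hangs on that bond? C9 carries a methyl ester group and is bonded to C1; C6 carries a chlorine atom and is bonded to C2. Which bonds break? Two: C2-C4 and C1-C4. On the product side, C4 and O7 make up carbon monoxide, `[C-:4]#[O+:7]`, drawn with a triple bond, a formal negative charge on C4 and a formal positive charge on O7. The diene is `[CH2:2]=[C:6](Cl)[C:9](=[CH2:1])C(=O)OC`, with C1 and C2 as its methylene ends. What happens to the carbon skeleton? C2-C6 rises to a double bond, C9-C1 rises to a double bond, and C6-C9 drops to a single bond. Each barrier stands above the reactant at its lowest located minimum; all barriers rest on electronic energies from B3LYP-D3(BJ)/def2-SVP; every structure stays as optimised in the gas phase; a solvent model changes the energy alone. This step has a barrier of 57.6 kcal/mol in a conductor-like polarizable continuum model of acetonitrile and one of 59.6 kcal/mol in the SMD (solvation model based on density) continuum model of acetonitrile: the change of model shifts the barrier by +2.0 kcal/mol. In the class as counted, 453 steps, the shifts centre on a median of +1.3 kcal/mol, with eight of ten inside +1.0 kcal/mol to +2.1 kcal/mol; this step belongs to those counted and lies within that span. With a further step of the class in view, the barrier in the SMD model of acetonitrile is estimated as the one in the conductor-like model of acetonitrile plus 1.3 kcal/mol, in most cases within 0.8 kcal/mol, the farthest that the span runs from its median; no error of a continuum model is in that margin, only the spread of the shift; with 0.8 kcal/mol of margin on 1.3 kcal/mol, eight cases of ten share the sign of the shift, while its size runs from +1.0 kcal/mol to +2.1 kcal/mol. Worked through for this step, 57.6 kcal/mol plus 1.3 kcal/mol equals 58.9 kcal/mol; in the SMD model of acetonitrile the calculation finds 59.6 kcal/mol, and that leaves 0.7 kcal/mol, inside the margin; without the 1.3 kcal/mol of the rule the gap is 2.0 kcal/mol.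

How often such an estimate holds was counted on some computed cases of the class; for further cases it may hold less often.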